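`CCO[C:6](=[CH2:3])[CH2:1][O:7][S@:9](=O)c1ccccc1`

An ethoxy group sits on C6 and a phenyl group on S9 in the reaction as drawn: `CCO[C:6](=[CH2:3])[CH2:1][O:7][S@:9](=O)c1ccccc1>>CCO[C:6]([CH2:3][S:9](=O)(c1ccccc1)=[O:7])=[CH2:1]`. As drawn, from left to right, this step is a [2,3] rearrangement of an allyl sulfinate to an allyl sulfone. In the reactant, C6 has three partners: the ethoxy oxygen, the methylene end C3, joined to it by a double bond, and the methylene carbon C1. C1 is bonded to O7, and O7 to S9. S9 also bears a second oxygen through a double bond, and the drawing gives this sulfur a defined configuration. Both C1 and C3 carry two hydrogens and no other group. No formal charge is drawn on either side of the reaction. In the product, S9 is a sulfone sulfur with four partners: the phenyl group, two doubly bonded oxygens, one of which is O7, and C3. The drawing gives this sulfur no configuration. C3 is now a methylene group between S9 and C6, and C1 is a methylene end doubly bonded to C6. The new bond is C3-S9, and C1-O7 breaks. C6-C1 rises to a double bond, C3-C6 drops to a single bond, and O7-S9 rises to a double bond. At the saddle point, the reacting atoms C1, C6, C3, S9 and O7 form a ring of five atoms. The level is B3LYP-D3(BJ)/def2-SVP throughout, and the kind of energy is electronic; no structure was relaxed in a solvent model: each such model acts on the gas-phase geometries as they are; every barrier is taken from the reactant at its lowest located minimum. In the gas phase this step's barrier is 41.3 kcal/mol; in a conductor-like polarizable continuum model of acetonitrile it is 37.9 kcal/mol: the change of medium shifts the barrier by -3.4 kcal/mol. Taking the 98 counted steps of the class together, this change of medium moves the barrier by -3.2 kcal/mol in the median; -4.6 kcal/mol to -2.5 kcal/mol covers eight of ten steps; this step, itself not counted, lies within that span. If a further step of this class is in question, the estimate of the barrier in the conductor-like model of acetonitrile is the value in the gas phase less 3.2 kcal/mol; the margin on that is 1.4 kcal/mol (so far does the span reach from its median); the margin is as wide as the shift scatters in the class and says nothing of a model's accuracy. Taking this step as the case, 41.3 kcal/mol less 3.2 kcal/mol is 38.1 kcal/mol, beside 37.9 kcal/mol computed in the conductor-like model of acetonitrile, and that leaves 0.2 kcal/mol, inside the margin; with nothing taken off the gap would be 3.4 kcal/mol.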